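The forecaster saw the structures, the level, the medium and the bonds that change. It saw no number from the calculation: no length, no energy, no charge. So I begin where it began, with the drawing: `C[C:6]1(C)[S:7][CH:1]=[CH:5][CH:8]=[C:9]1c1ccccc1>>C[C:6](C)=[C:9](c1ccccc1)/[CH:8]=[CH:5]\[CH:1]=[S:7]`.

I read the left side. The ring has six atoms: S7, C1, C5, C8, C9 and C6. C6 is saturated and carries two methyl groups. C9 carries the phenyl group. The ring holds two carbon-carbon double bonds, C5-C1 and C9-C8. Now the right side. The ring is gone. S7 stands at the end of an open chain, double-bonded to C1. C6 is double-bonded to C9.

As drawn, from left to right, this step is a six-electron ring opening of a 2H-thiopyran, in which the bond from sulfur to the saturated ring carbon breaks, to an open-chain thiocarbonyl compound with a cis middle double bond.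

I commit to the bookkeeping. S7-C6 breaks. S7-C1 rises to a double bond. C6-C9 rises to a double bond. C8-C5 rises to a double bond. C9-C8 drops to a single bond. C5-C1 drops to a single bond.

What can be reasoned from this with no numbers? The forecaster reasoned that a carbon-sulfur single bond was being traded for a carbon-sulfur pi bond. It judged pi bonds to sulfur to be weak. It expected the open chain to lie well above the ring. The forecaster thought the conjugated chain, the two methyl groups and the phenyl group would soften that cost and leave the step uphill. It reasoned that the weak thiocarbonyl bond would feed into the barrier as well. It argued that an uphill step should put the transition state toward the product side. It expected S7-C6 to be stretched well beyond a normal length there. It concluded that the transition state would be late.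

Now I turn to the calculation. I go to the saddle point. The search ends there with a single imaginary frequency of 215i cm-1. For the bond that breaks, the optimised structures have S7-C6 at 1.87 Å at the reactant end of the path and S7-C6 at 2.65 Å at the transition state. The forecast of 2.35 Å for S7-C6 was 0.30 Å too short.

Next I want the bond orders. The bond orders are of Wiberg's kind, in the IAO basis and the charges are IAO charges, at B3LYP-D3(BJ)/def2-SVP. At the saddle point I find a bond order of 0.28 for S7-C6 at the transition state. I set the next three side by side: a bond order of 1.56 for S7-C1, a bond order of 1.42 for C6-C9 and a bond order of 1.46 for C8-C5. The two remaining bonds come to a bond order of 1.30 for C9-C8 and a bond order of 1.36 for C5-C1. S7-C6 has covered 73% of the way to its product bond order. Along the path the bonds change in one stage. On where the saddle point lies along the path, the blind forecast that the transition state would be late holds: this is a late transition state.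

I look at the two atoms of the breaking bond. For S7 the calculation has 0.16 e on S7 at the reactant end of the path and -0.06 e on S7 at the transition state. For C6 it has -0.01 e on C6 at the reactant end of the path and 0.12 e on C6 at the transition state.

That leaves the energy. What follows is electronic energy at ωB97M-V/def2-TZVP on geometries from B3LYP-D3(BJ)/def2-SVP in the gas phase wherever nothing else is named, with each barrier counted from the minimum at the reactant end of the path. Between the two ends of the step lies a reaction energy of 23.9 kcal/mol in electronic energy between the minima at the two ends of the path at ωB97M-V/def2-TZVP//B3LYP-D3(BJ)/def2-SVP in the gas phase.

Two continuum media come next. Going from the gas phase to the SMD (solvation model based on density) continuum model of acetonitrile at B3LYP-D3(BJ)/def2-SVP, in electronic energy, moves the barrier, counted from the reactant at its lowest located minimum, by 0.4 kcal/mol, which counts as about the same. Going from the gas phase to the SMD (solvation model based on density) continuum model of toluene at B3LYP-D3(BJ)/def2-SVP, in electronic energy, moves the barrier, counted from the reactant at its lowest located minimum, by 0.5 kcal/mol, which counts as about the same.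

Now the climb itself, level by level. Keeping the structures of the saddle point and of the minima on both sides as B3LYP-D3(BJ)/def2-SVP gave them, the barrier in electronic energy above the minimum at the reactant end of the path in the gas phase is 22.6 kcal/mol at B3LYP-D3(BJ)/def2-SVP, 21.9 kcal/mol at B3LYP-D3(BJ)/6-31G(d), 26.8 kcal/mol at PBE0-D3(BJ)/def2-SVP, 28.8 kcal/mol at ωB97X-D/def2-SVP and 30.7 kcal/mol at ωB97M-V/def2-TZVP. The blind forecast of 32.0 kcal/mol for the barrier in electronic energy above the minimum at the reactant end of the path at ωB97M-V/def2-TZVP//B3LYP-D3(BJ)/def2-SVP in the gas phase was 1.3 kcal/mol too high, which counts as a hit.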